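The bonds to be made and broken are read off `C1[C@H]2O[C@H:7]2[C@H:2]1[OH:5]>>C([C@H]1O[CH2:7]1)[CH:2]=[O:5]`. C7-H5 forms. O5-H5 breaks, and C2-C7 breaks. Its class: steps of two public data sets, computed anew, in which bonds between the same elements form, break and change their order in the same pattern. The reactant, `[OH:5][C@H:2]1C[C@H]2O[C@@H:7]12`, is a cyclobutanol fused to an epoxide. Its four-membered carbon ring runs from C2 through C7 to the other epoxide carbon, on to a methylene carbon and back to C2. The bond between C7 and the other epoxide carbon is shared with the three-membered ring, which the epoxide oxygen closes. C2 bears the hydroxyl group, made up of O5 and H5, and one hydrogen, besides its two ring bonds. C7 bears one hydrogen and the epoxide oxygen, besides its two ring carbons. O5 and C7 are both attached to C2, and H5 passes from the one to the other. The C2-C7 bond is a bond of the four-membered ring alone, and its loss opens that ring. The O5-C2 bond rises to a double bond. At the saddle point the reacting atoms form a ring of four atoms. The epoxide oxygen, the other epoxide carbon and the methylene carbon stand in no bond that changes. The product, `[O:5]=[CH:2]C[C@@H]1[CH2:7]O1`, has an aldehyde group at C2, joined through the methylene carbon to an epoxide in which C7 now bears two hydrogens, the former H5 among them. Three stereocentres are drawn in the reactant, and one in the product, at the epoxide carbon that is not C7. The geometries come from B3LYP-D3(BJ)/def2-SVP; the barriers, electronic energies in the gas phase, count from the minimum at the reactant end of the path. -0.1 kcal/mol: by so much this step's barrier moves from B3LYP/def2-SVP, 75.7 kcal/mol, to B3LYP-D3(BJ)/def2-SVP, 75.6 kcal/mol. In its class, 194 steps computed alike, the same change comes to 0.0 kcal/mol in the median and to between -0.4 kcal/mol and +0.4 kcal/mol in eight of ten: this step lies inside that span. The class's median move, 0.0 kcal/mol, is small: what counts on a next step of this class computed alike is the allowance: the barrier at B3LYP/def2-SVP with the median added came within 0.4 kcal/mol of the barrier at B3LYP-D3(BJ)/def2-SVP in eight of ten or more of these steps. On this step itself 75.7 kcal/mol with the median added gives 75.7 kcal/mol, 0.1 kcal/mol from the 75.6 kcal/mol at B3LYP-D3(BJ)/def2-SVP: within that allowance; with nothing added the two barriers lie 0.1 kcal/mol apart; this step is itself among the 194 steps counted.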